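Start with what is on the board, and read it slowly: `CC(C)C1=C[C@H]2[C@@H](CC[C@]2(C)O)[C@](C)([OH:2])CC1.Cn1cc[n+:9]([C:4](C)=O)c1.CC(=O)[O-:3]>>CC(C)C1=C[C@H]2[C@@H](CC[C@]2(C)O)[C@](C)([O:2][C:4](C)=O)CC1.CC(=O)[OH:3].Cn1cc[n:9]c1`. Look at the left side first. The substrate has a ring of seven atoms fused to a ring of five, and it bears two hydroxyl groups, each on a ring carbon that also carries a methyl group. The hydroxyl group labelled O2, whose hydrogen we will call H2, is the one that reacts. The acetyl methylimidazolium holds its acetyl carbon C4 on the ring nitrogen N9, and this ion carries a positive charge. The acetate brings a negative charge on O3. Now look at the right side. O2 bears the acetyl group, O3 bears the former H2, and the ring with N9 has lost its acetyl group. All three products are neutral. So O2-C4 forms, H2-O3 forms, C4-N9 breaks and O2-H2 breaks.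

The drawing shows an acyl transfer from an acyl imidazolium ion to an alcohol, with a carboxylate taking the proton.

What can you say from the drawing? The forecaster was given the drawings, the bonds that change, the method and the questions, and no number. The forecaster reasoned that electrostatics should bind the ion pair of the reactants strongly. It thought that acetate would have to give up some of this attraction to reposition as a base. The forecaster reasoned that a fully substituted ring carbon should hamper the approach of O2 to C4. The forecaster inferred its barrier from these two costs. And how would the two bonds at C4 look at the transition state? The forecaster expected a partly made O2-C4 bond because the alkoxide-like oxygen should engage the carbonyl closely. It expected a moderate stretch of C4-N9 because the carbon should be nearly tetrahedral before the leaving group departs.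

Now let us turn to the calculation. Energies are gas-phase electronic energy, counted from the minimum at the start of the path; at the reactant end the molecules form a single complex. The energies and structures stem from OrbMol v2, a neural network potential. The potential mimics ωB97M-V with def2-TZVPD. The electronic energies were corrected by a small network taught on related steps at the potential's target DFT level.

How high is the barrier, then? The calculation gives an activation barrier of 13.2 kcal/mol. The blind guess of 14.0 kcal/mol for the barrier came out 0.8 kcal/mol too high. A single conformer and arrangement of the partners was followed, and a lower one is not ruled out.

And the energy of the whole step? Here you have a -14.9 kcal/mol reaction energy between the path's two minima, with the products together as one complex.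

What about the proton H2? On the side of O2 you find an O2-H2 length of 0.98 Å at the reactant end of the path, then O2-H2 measuring 1.19 Å at the saddle point. On the side of O3 you find H2-O3 of length 1.23 Å in the transition structure, then H2-O3 measuring 0.98 Å at the product end. The bond orders are of Wiberg's kind, from GFN2-xTB. In those terms the proton carries a bond order of 0.41 for O2-H2 at the transition state and a bond order of 0.41 for H2-O3.

Now go to the acetyl carbon. For the new bond to oxygen, the optimised structures have O2-C4 at 1.36 Å in the path's last minimum and O2-C4 measuring 1.73 Å at the saddle. The guess of 1.72 Å for O2-C4 was 0.01 Å too short. The same bond carries a bond order of 0.52 for O2-C4.

One bond remains, the one between the acetyl carbon and the ring nitrogen. There you find a bond order of 0.73 for C4-N9. The geometries give a C4-N9 separation of 1.46 Å at the start of the path and C4-N9 measuring 1.57 Å in the transition structure. The forecast of 1.62 Å for C4-N9 was 0.05 Å too long. Electronic energies contain no zero-point energy, while a hydrogen moves in this step. The path ends with the imidazole off the carbon, and a shallow adduct in between cannot be ruled out at the reference level.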